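How high is the barrier when this aryl iodide meets its copper complex? Here is the step, an iodophenol ketone meeting a copper amidate: `O=C(C1=CCCC1)c1cc(Cl)c(O)[c:6]([I:4])c1.[Cu:5]<-1(<-[NH:2](C)CC[NH]1C)[N:3]1C(CCC1)=[O:1]>>[Cu:5]<-1([N:3]2C(CCC2)=[O:1])([c:6]2cc(C(=O)C3=CCCC3)cc(Cl)c2O)(<-[NH](CC[NH:2]1C)C)[I:4]`

The step is the cleavage of an aryl-halogen bond at a neutral copper complex, an oxidative addition. Start with the metal. At the start Cu5 bears dimethylethylenediamine and a deprotonated pyrrolidinone. The energies and structures were obtained with OrbMol v2, a neural network potential. In the drawing, N3 is the ring nitrogen of the pyrrolidinone and is bonded to Cu5, and O1 is the carbonyl oxygen of that five-membered ring. H2 sits on an amine nitrogen of the diamine. On the partner, C6 is a carbon of the benzene ring and carries I4. The neighbouring ring carbon holds a hydroxyl group, the next one along holds a chlorine, and the ketone arm ends in a cyclopentene ring. Which atoms move? In the drawing Cu5-C6 and Cu5-I4 form, and C6-I4 breaks.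

The drawing leaves a few things open. Are the partners held together at the start, and where does the aryl halide sit? The two drawn molecules lie together as a single complex at the start, and at the start the aryl halide lies beside the complex and is not bound to Cu5, so the barrier holds its whole approach. Which spin state was followed? The complex was taken as a singlet throughout.

How far does the breaking bond stretch? C6-I4 passes from 2.08 Å through 2.38 Å in the transition structure to 2.91 Å. How do the new contacts to the metal develop? At the saddle point Cu5-C6 is 2.06 Å, after the step 1.91 Å, and at the transition state Cu5-I4 is 2.54 Å, after the step 2.48 Å. And the amidate nitrogen? At the transition state Cu5-N3 is 2.00 Å, after the step 1.94 Å. What happens to the angles around Cu5? The angle C6-Cu5-I4 is 61° at the transition state and 82° after the step, and at the saddle point the angle N3-Cu5-C6 is 97°, after the step 87°. Does H2 stay within reach of O1 throughout? H2···O1 is 2.0 Å before the step, 1.8 Å in the transition state and 1.8 Å after the step.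

OrbMol v2 was fitted to ωB97M-V/def2-TZVPD, and a small network taught at this level on like steps corrected the electronic energies. Now for the energies themselves. Gas-phase electronic energy is meant, counted from the first minimum, unless said otherwise. The step asks for a climb of 10.0 kcal/mol in electronic energy to the saddle point and a free energy barrier of 9.1 kcal/mol at 298 K and one atmosphere (Grimme's treatment of low modes). The barrier counts from a single arrangement and conformer of the partners, and a lower one may exist. The second minimum sits 7.4 kcal/mol above the first in electronic energy, and in free energy at 298 K the end lies at 6.7 kcal/mol against the start. The correction enters the electronic energy only, and the thermal terms are the potential's own. The end point also carries an activation barrier of 2.6 kcal/mol in electronic energy for the way back. One barrier of the step, forward or back, lies near the method's error. The other steps of the cycle were left out. One nitrogen of the chelating ligand is held only loosely by copper once this step has ended.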